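`C=CC[N:6]=[N+:2]=[N-:7].C/[CH:8]=[CH:1]/C=O`

Two bonds have to be made: N6-C1 forms and N7-C8 forms. No bond breaks outright. The partners are the allyl azide `C=CC[N:6]=[N+:2]=[N-:7]` and the unsaturated aldehyde `C/[CH:8]=[CH:1]/C=O`. N6 is the azide nitrogen that carries the allyl group, N7 is the terminal nitrogen, and N2 sits between them. C1 is the alkene carbon next to the aldehyde group, and C8 is the alkene carbon that bears the methyl group. As drawn, C1-C8 drops to a single bond and N6-N2 drops to a single bond. The product `C=CC[N:6]1[N:2]=[N:7][C@@H:8](C)[C@@H:1]1C=O` is a five-membered ring made of three nitrogens and two carbons, with the aldehyde group on C1 beside the allyl-bearing N6 and the methyl group on C8 beside N7.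

At the saddle point the reacting atoms N6, N2, N7, C8 and C1 form a ring of five atoms, and the aldehyde's carbonyl group is s-trans to the reacting C1-C8 double bond. The saddle point and the minima on both sides were optimised at B3LYP-D3(BJ)/def2-SVP; the other levels are single points on those structures.

How high is the barrier at the geometry's own level, and how much energy does ring closure release there? What do the other levels give for the same step? Before any energy, the convention: barriers are counted from the separated molecules; unless something else is named they are given in electronic energy, in the gas phase, at B3LYP-D3(BJ)/def2-SVP. The cycloaddition has a barrier of 12.8 kcal/mol in electronic energy above the separated molecules at B3LYP-D3(BJ)/def2-SVP in the gas phase. Ring closure comes with a reaction energy in electronic energy between the separate, relaxed molecules of the two sides at B3LYP-D3(BJ)/def2-SVP in the gas phase that comes to -24.8 kcal/mol.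

Next comes the other functional with its double-zeta basis set. Here the computed result is a barrier of 16.2 kcal/mol in electronic energy above the separated molecules at M06-2X/6-31G(d)//B3LYP-D3(BJ)/def2-SVP in the gas phase. As for the shift, going from B3LYP-D3(BJ)/def2-SVP to M06-2X/6-31G(d)//B3LYP-D3(BJ)/def2-SVP, in electronic energy in the gas phase, raises the barrier, counted from the separated molecules, by 3.4 kcal/mol. Product formation has a reaction energy in electronic energy between the separate, relaxed molecules of the two sides at M06-2X/6-31G(d)//B3LYP-D3(BJ)/def2-SVP in the gas phase that comes to -32.3 kcal/mol.

Then the triple-zeta basis set. The single points yield a barrier of 21.5 kcal/mol in electronic energy above the separated molecules at M06-2X/def2-TZVP//B3LYP-D3(BJ)/def2-SVP in the gas phase, alongside a reaction energy in electronic energy between the separate, relaxed molecules of the two sides at M06-2X/def2-TZVP//B3LYP-D3(BJ)/def2-SVP in the gas phase that comes to -25.0 kcal/mol. Against the geometry's own level, going from B3LYP-D3(BJ)/def2-SVP to M06-2X/def2-TZVP//B3LYP-D3(BJ)/def2-SVP, in electronic energy in the gas phase, raises the barrier, counted from the separated molecules, by 8.7 kcal/mol.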